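`F[C:4]([CH:8]=[CH2:1])=[CH2:7].c1cc(C[CH:6]=[O:2])co1`

What does exchanging the fluoro group on C4 for a bromo group do to the barrier of this ring-forming addition and to its transition state?

In `[CH2:1]=[CH:8][C:4](=[CH2:7])F` the halogen sits on C4, which is bonded to the methylene end C7 and to C8, and C8 carries the methylene end C1; in `C=CC(=C)Br` bromine stands in the same place. The aldehyde `[O:2]=[CH:6]Cc1ccoc1` offers its carbon C6 and its oxygen O2, and C6 carries a methylene group that bears the furan ring. The fluoro reaction as drawn is `F[C:4]([CH:8]=[CH2:1])=[CH2:7].c1cc(C[CH:6]=[O:2])co1>>F[C:4]1=[CH:8][CH2:1][C@@H:6](Cc2ccoc2)[O:2][CH2:7]1`. Two bonds form, C1-C6 and C7-O2, and a ring of six atoms closes through C1, C6, O2, C7, C4 and C8. C6-O2, C1-C8 and C4-C7 each drop to a single bond, and C8-C4 rises to a double bond. The halogen stands on neither new bond: C4 is next to C7, and C8 separates C4 from C1.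

The forecaster reasoned that fluorine would pull the occupied pi levels of the diene down and leave it less nucleophilic toward C6. Bromine should withdraw less and be more polarizable, and the bromo diene should be the better nucleophile at C1. It expected the bromo diene to accommodate partial positive charge over C8, C4 and C7 better. The forecaster expected the lower barrier for the bromo member, and it guessed a size for the gap.

Energies are given in electronic energy at ωB97M-V/def2-TZVP//B3LYP-D3(BJ)/def2-SVP in the gas phase and a barrier is counted from the separated molecules, unless something else is named. On the ranking of the two barriers, the blind forecast that the bromo member would have the lower barrier holds: the barrier in electronic energy above the separated molecules at ωB97M-V/def2-TZVP//B3LYP-D3(BJ)/def2-SVP in the gas phase for the bromo member, 26.3 kcal/mol, is lower than that for the fluoro member, 28.7 kcal/mol. The blind forecast of 1.5 kcal/mol for the gap by which the bromo member would lie below the other, both barriers taken in electronic energy above the separated molecules at ωB97M-V/def2-TZVP//B3LYP-D3(BJ)/def2-SVP in the gas phase, came out 0.9 kcal/mol too small, which counts as a hit. Between the two members, the barrier in electronic energy above the separated molecules at ωB97M-V/def2-TZVP//B3LYP-D3(BJ)/def2-SVP in the gas phase of the fluoro member lies 2.4 kcal/mol above that of the bromo member.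

C7 is the reacting atom bonded to C4, and the bond to ask about next is C7-O2. The optimised structures have C7-O2 at 2.05 Å at the transition state of the fluoro member and C7-O2 at 2.02 Å at the transition state of the bromo member. The other new bond is C1-C6, at the end of the chain through C8. Here C1-C6 at the transition state of the bromo member, 2.05 Å, is longer than that bond at the transition state of the fluoro member, 2.01 Å.

By bond order is meant the Wiberg bond order in the IAO basis, at B3LYP-D3(BJ)/def2-SVP. Turning to progress along these bonds, the two members are about the same in the share of its change in bond order that C1-C6 has made and the share of its change in bond order that C7-O2 has made, all at the transition state. Along the path as a whole, the transition state is central in both members.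

For the step from start to finish, the reaction energy in electronic energy between the separate, relaxed molecules of the two sides at ωB97M-V/def2-TZVP//B3LYP-D3(BJ)/def2-SVP in the gas phase for the bromo member, -29.6 kcal/mol, is lower than that for the fluoro member, -26.3 kcal/mol. Finally, at the level that supplied the geometries, the barrier in electronic energy above the separated molecules at B3LYP-D3(BJ)/def2-SVP in the gas phase for the fluoro member, 23.1 kcal/mol, is higher than that for the bromo member, 20.8 kcal/mol.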